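How high is the barrier of this step, and what does each level of theory give for it?

Start with the drawing, before any number. In `CCC(C)(C)[C@@:6]1([Cl:7])[N:9]=[N:4]1`, C6 carries the chlorine Cl7 and an alkyl group. The carbon next to C6 in that group bears two methyl groups and an ethyl group. C6 is also bonded to N9 and to N4, and those two nitrogens are joined by a double bond, so the three atoms form a three-membered ring. The step as drawn is `CCC(C)(C)[C@@:6]1([Cl:7])[N:9]=[N:4]1>>CCC(C)(C)[C:6][Cl:7].[N:9]#[N:4]`. As drawn, from left to right, this step is a loss of dinitrogen from a diazirine to a carbene.

Now read across the arrow. C6-N9 breaks and C6-N4 breaks. On the right, N9 and N4 stand apart as one molecule, drawn with a triple bond, and C6 still holds Cl7 and the alkyl group. The saddle point between the two sides and the minima on both sides were optimised at B3LYP-D3(BJ)/def2-SVP, and every other level here is a single point on those geometries. That leaves three open questions. How high is the saddle point above the reactant? What does each of the other levels give for it? And how far does each of them stand from the level of the geometry?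

One convention comes before any energy: barriers are counted from the reactant at its lowest located minimum; unless something else is named they are given in electronic energy, in the gas phase, at B3LYP-D3(BJ)/def2-SVP. At the level of the geometry, the calculation finds a 35.8 kcal/mol barrier in electronic energy above the reactant at its lowest located minimum at B3LYP-D3(BJ)/def2-SVP in the gas phase. The next single point brings a 30.6 kcal/mol barrier in electronic energy above the reactant at its lowest located minimum at B3LYP-D3(BJ)/def2-TZVP//B3LYP-D3(BJ)/def2-SVP in the gas phase. A second functional enters with a 42.3 kcal/mol barrier in electronic energy above the reactant at its lowest located minimum at PBE0-D3(BJ)/def2-SVP//B3LYP-D3(BJ)/def2-SVP in the gas phase. The same functional on the other basis set has a 37.0 kcal/mol barrier in electronic energy above the reactant at its lowest located minimum at PBE0-D3(BJ)/def2-TZVP//B3LYP-D3(BJ)/def2-SVP in the gas phase. A third functional closes the series with a 37.8 kcal/mol barrier in electronic energy above the reactant at its lowest located minimum at ωB97X-D/def2-TZVP//B3LYP-D3(BJ)/def2-SVP in the gas phase.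

Now take the two sides themselves, `CCC(C)(C)C1(Cl)N=N1` against `CCC(C)(C)[C]Cl` and `N#N` as separate molecules. In the same order of levels, the series opens with a reaction energy of 17.0 kcal/mol in electronic energy between the separate, relaxed molecules of the two sides at B3LYP-D3(BJ)/def2-SVP in the gas phase. Next stands a reaction energy of 8.5 kcal/mol in electronic energy between the separate, relaxed molecules of the two sides at B3LYP-D3(BJ)/def2-TZVP//B3LYP-D3(BJ)/def2-SVP in the gas phase. The second functional has a reaction energy of 25.7 kcal/mol in electronic energy between the separate, relaxed molecules of the two sides at PBE0-D3(BJ)/def2-SVP//B3LYP-D3(BJ)/def2-SVP in the gas phase. On its other basis set there is a reaction energy of 18.3 kcal/mol in electronic energy between the separate, relaxed molecules of the two sides at PBE0-D3(BJ)/def2-TZVP//B3LYP-D3(BJ)/def2-SVP in the gas phase. The third functional has a reaction energy of 12.3 kcal/mol in electronic energy between the separate, relaxed molecules of the two sides at ωB97X-D/def2-TZVP//B3LYP-D3(BJ)/def2-SVP in the gas phase.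

Back to the barrier, and to the distance of each single point from the level of the geometry. We keep the same order of levels. For the first single point, set against B3LYP-D3(BJ)/def2-SVP, B3LYP-D3(BJ)/def2-TZVP//B3LYP-D3(BJ)/def2-SVP lowers the barrier, counted from the reactant at its lowest located minimum, by 5.2 kcal/mol, both in electronic energy in the gas phase. For the second functional on the basis set of the geometry, set against B3LYP-D3(BJ)/def2-SVP, PBE0-D3(BJ)/def2-SVP//B3LYP-D3(BJ)/def2-SVP raises the barrier, counted from the reactant at its lowest located minimum, by 6.5 kcal/mol, both in electronic energy in the gas phase. On its other basis set, set against B3LYP-D3(BJ)/def2-SVP, PBE0-D3(BJ)/def2-TZVP//B3LYP-D3(BJ)/def2-SVP raises the barrier, counted from the reactant at its lowest located minimum, by 1.2 kcal/mol, both in electronic energy in the gas phase. For the third functional, set against B3LYP-D3(BJ)/def2-SVP, ωB97X-D/def2-TZVP//B3LYP-D3(BJ)/def2-SVP raises the barrier, counted from the reactant at its lowest located minimum, by 2.0 kcal/mol, both in electronic energy in the gas phase.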